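`C[C:7]1=[CH:5][CH2:3][C@@H:9]1C`

A methyl group sits on C7 and another on C9 in the starting ring of `C[C:7]1=[CH:5][CH2:3][C@@H:9]1C>>C/[C:7]([CH:5]=[CH2:3])=[CH:9]\C`. The ring is a cyclobutene with four carbons, running C7, C5, C3, C9 and back to C7. C7 has the methyl group, the double bond to C5 and the single bond to C9, so it carries no hydrogen. C5 is the other alkene carbon and has one hydrogen. C3 is the ring methylene, with two hydrogens, and it links C5 to C9. C9 has one hydrogen and one methyl group, and it is drawn as a stereocentre.

On the right side the ring is gone and an open-chain diene stands in its place. Its chain runs from the methylene end C3 through C5 and C7 to C9, and the methyl group on C9 closes off that chain. Nothing leaves and nothing comes in: both sides hold the same atoms, so this is an isomerisation of one molecule. The bond that has to go is the ring bond between the methylene carbon and the methyl-bearing carbon: C3-C9 breaks. The drawn double bond then has to move. C3-C5 rises to a double bond, C7-C9 rises to a double bond, and C5-C7 drops to a single bond. The product is drawn with its two methyl groups cis to each other across C7-C9.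

How high is the barrier to this ring opening? No structure was relaxed in a solvent: each number there rests on single points at the gas-phase geometries and is set against the gas phase; energies are electronic, at B3LYP-D3(BJ)/def2-SVP, the barrier counted from the minimum at the reactant end of the path; 0.5 kcal/mol or less counts as about the same. In the calculation, the opening of this cyclobutene has a barrier of 34.8 kcal/mol in the gas phase. With the conductor-like model, acetonitrile lowers the barrier by 0.4 kcal/mol; toluene lowers it by 0.2 kcal/mol: both count as about the same as in the gas phase. With SMD, acetonitrile raises the barrier by 0.1 kcal/mol; toluene raises it by 0.5 kcal/mol: both count as about the same as in the gas phase. Both methyl groups stay on the carbons they start on, C7 and C9. The two continuum models part most for toluene: SMD gives a barrier 0.7 kcal/mol higher than the conductor-like model. The charges are IAO charges. The labelled atoms are the ring carbons C3, C5, C7 and C9 of the drawn cyclobutene: C3-C9 breaks, C3-C5 and C7-C9 rise to double bonds, and C5-C7 drops to a single bond. The labelled atoms bear about as much charge, whatever its sign, at the transition state as at the reactant end of the path. Take 100 steps computed alike whose labelled atoms bear about as much charge, signs aside, at the transition state: acetonitrile in the conductor-like model lowers the barrier in 51 of them, leaves it about the same in 33 and raises it in 16; this step is among the 33 with about the same barrier; in SMD acetonitrile leaves this step's barrier about the same.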